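`F[C:8]([CH:6]=[CH2:5])=[CH2:2].c1ccc([C:3](c2ccccc2)=[S:9])cc1>>F[C:8]1=[CH:6][CH2:5][S:9][C:3](c2ccccc2)(c2ccccc2)[CH2:2]1`

`Cl[C:8]([CH:6]=[CH2:5])=[CH2:2].c1ccc([C:3](c2ccccc2)=[S:9])cc1>>Cl[C:8]1=[CH:6][CH2:5][S:9][C:3](c2ccccc2)(c2ccccc2)[CH2:2]1`

Taken from left to right as drawn, each of the two reactions is a hetero-Diels-Alder reaction of a diene with a thiocarbonyl compound.

Common to the fluoro member and the chloro member: the thiocarbonyl compound on the left-hand side, with two phenyl rings on C3 and a double bond from C3 to S9, and the carbon chain of the diene, which runs C2, C8, C6, C5, with double bonds C2-C8 and C6-C5 and the single bond C8-C6 between them. The right-hand side of each member is one molecule, with a six-membered ring made of C2, C3, S9, C5, C6 and C8: five carbons and one sulfur. Two bonds form, the same two in both members: C2-C3 and C5-S9. C3-S9 drops to a single bond. C2-C8 drops to a single bond. C6-C5 drops to a single bond. C8-C6 rises to a double bond, the one double bond of the new ring. The one group that changes from member to member is the halogen on C8: a fluorine atom in the fluoro member, a chlorine atom in the chloro member. On the left-hand side it sits on an inner carbon of the diene, an atom whose bonds change, with C2 and C6 as neighbours. On the right-hand side it sits on that same C8, now a ring carbon at one end of the double bond C8-C6. C8 takes part in neither new bond, and it stands next to C2, the carbon that carries the new bond to C3.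

Either member's reaction energy is a difference between the separate, relaxed molecules of the two sides: right-hand side less left-hand side; lower means more negative or less positive, and a lower member is named only where the two differ by more than 1.0 kcal/mol; reactants and products keep their gas-phase structures, and the solvent model is applied to these in a single-point calculation; what is compared throughout is the electronic reaction energy at B3LYP-D3(BJ)/def2-SVP. The fluoro member's reaction energy in the gas phase amounts to -31.9 kcal/mol, the chloro member's to -33.4 kcal/mol: the chloro member is lower in reaction energy by 1.5 kcal/mol. The fluoro member has a reaction energy of -30.3 kcal/mol in a conductor-like polarizable continuum model of acetonitrile, the chloro member one of -31.6 kcal/mol; the two differ by 1.3 kcal/mol, with the chloro member the lower. On paper, the chloro member's reaction forwards and the fluoro member's backwards add up to an exchange, whose energy is the chloro member's reaction energy less the fluoro member's. On going from the gas phase to the conductor-like model of acetonitrile the reaction energy of the fluoro member shifts by +1.6 kcal/mol, the one of the chloro member by +1.8 kcal/mol; the difference between the two changes by 0.2 kcal/mol, from -1.5 kcal/mol to -1.3 kcal/mol. In this class, where 32 pairs of 54 reactions are counted, by size, reaction energies shift by 1.5 kcal/mol in the median and differences change by 0.2 kcal/mol; eight in ten differences change by no more than 0.5 kcal/mol; for the 26 pairs that can be ranked in the gas phase, the ranking in the conductor-like model of acetonitrile is the same in 26, reversed in none and too close to call in none; this pair was itself counted for the class. If a further pair from the class is to be judged, no correction is applied: the difference in the gas phase is taken over in the conductor-like model of acetonitrile, and eight times out of ten that misses by 0.5 kcal/mol or less; in 26 of the 26 ranked pairs the lower member stays the same; one reaction energy alone shifts by 1.5 kcal/mol in the median, at least double the 0.2 kcal/mol of a difference; the 0.5 kcal/mol reflects how the differences scatter, not how accurate the continuum model is. In this pair the difference changes by 0.2 kcal/mol, within the rule's 0.5 kcal/mol; and the chloro member keeps the lower reaction energy from the gas phase to the conductor-like model of acetonitrile.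

How often such an estimate holds was counted on some computed cases of the class; for further cases it may hold less often.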